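What does one group on an aldehyde change when that aldehyde closes a ring with a diene: the barrier, the transition state, the end of the step?

The single change sits on the carbon next to the carbonyl carbon: the fluoro member carries a fluorine there, in `O=CCF`, and the difluoromethyl member carries a difluoromethyl group there, in `O=CCC(F)F`. The diene `C/[CH:6]=[CH:2]/[CH:3]=[CH:8]/OC` is the same in both, with a methoxy group on C8 and a methyl group on C6. For the difluoromethyl member the step is drawn as `CO/[CH:8]=[CH:3]/[CH:2]=[CH:6]/C.FC(F)C[CH:7]=[O:4]>>CO[C@H:8]1[CH:3]=[CH:2][C@@H:6](C)[C@H:7](CC(F)F)[O:4]1`, and the fluoro member has the same labels on its reacting atoms. Two bonds form, C6-C7 and C8-O4, and a six-membered ring closes. C2-C3 rises to a double bond, while C6-C2, C3-C8 and C7-O4 each drop to a single bond. C7 gains a bond, and the changed position stands next to it; the change itself lies on no atom that gains or loses a bond.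

What does this do to the barrier? Which new bond has come further in each member? Where does each step end?

For the energies, unless the sentence names something else, read every energy as electronic energy at ωB97M-V/def2-TZVP on geometries from B3LYP-D3(BJ)/def2-SVP in the gas phase and every barrier as measured from the separated molecules. In the calculation, from the fluoro member to the difluoromethyl member the barrier in electronic energy above the separated molecules at ωB97M-V/def2-TZVP//B3LYP-D3(BJ)/def2-SVP in the gas phase goes down by 1.3 kcal/mol, from 19.9 kcal/mol to 18.6 kcal/mol.

Now the two transition states, each of them exo, with the reacting atoms in a ring of six. For what comes next, the bond orders are of Wiberg's kind, in the IAO basis, at B3LYP-D3(BJ)/def2-SVP. The varied group stands next to C7. The bond to ask about next is C6-C7, and then C8-O4. How do these two stand in the fluoro member? The optimised structure has it that at the transition state of the fluoro member, C8-O4 is less advanced than C6-C7. And with the other group in place? Here the calculation finds that C6-C7 is further along than C8-O4 at the transition state of the difluoromethyl member.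

How far has each bond come, and how evenly do the two change, with the members side by side? The two members are about the same in the mean share of their change in bond order that the two forming bonds have made, the share of its change in bond order that C6-C7 has made, the share of its change in bond order that C8-O4 has made and the synchronicity, all at the transition state. And where on the path does the saddle point stand? Computed for this pair, the transition state is early in both members.

The step ends at the products `CO[C@@H]1C=C[C@H](C)[C@@H](CF)O1` and `CO[C@H]1C=C[C@@H](C)[C@H](CC(F)F)O1`, each with its new ring. For these two end points, the reaction energy in electronic energy between the separate, relaxed molecules of the two sides at ωB97M-V/def2-TZVP//B3LYP-D3(BJ)/def2-SVP in the gas phase for the difluoromethyl member, -33.0 kcal/mol, is lower than that for the fluoro member, -31.9 kcal/mol.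

As a last look at the two barriers, the barrier in electronic energy above the separated molecules at B3LYP-D3(BJ)/def2-SVP in the gas phase for the fluoro member, 13.7 kcal/mol, is higher than that for the difluoromethyl member, 12.2 kcal/mol.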